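Study notes on what "the barrier" means for this step. The groups on the reacting atoms, read off `CC[N-:7]/[N+:4](C)=[N:6]/C.C/[CH:5]=[CH:2]\C>>CC[N:7]1[N:4](C)[N:6](C)[C@@H:5](C)[C@H:2]1C`: N7 carries the ethyl group and the formal negative charge, N4 in the middle carries a methyl group and the formal positive charge, and N6 carries a methyl group. On the alkene, C5 and C2 each carry one methyl group. Two bonds must form, N6-C5 and N7-C2, and a five-membered ring closes. N6-N4 drops to a single bond, and C5-C2 drops to a single bond. The step drawn here, read from left to right, is a 1,3-dipolar cycloaddition of an azimine to an alkene. The transition state on this path is exo.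

From the structures, one would expect a clearly favourable reaction. The forecaster thought the azimine should be a high-energy dipole with little stabilization from delocalization. The forecaster reasoned that the new sigma bonds and the quenched charge separation would outweigh the weak nitrogen-nitrogen single bonds in the product. Bending the dipole and pyramidalizing the alkene carbons should be the main cost of reaching the saddle point. It thought the alkyl groups on the dipole and the methyl groups on the alkene would put the barrier somewhat above that of a parent dipole with an unsubstituted alkene.

Now the calculation. Unless something else is named, barriers are counted from the separated molecules and given in electronic energy, in the gas phase, at ωB97M-V/def2-TZVP//B3LYP-D3(BJ)/def2-SVP. The saddle point has a barrier that comes to 20.0 kcal/mol above the separated molecules, in electronic energy at ωB97M-V/def2-TZVP//B3LYP-D3(BJ)/def2-SVP in the gas phase. The blind forecast of 20.0 kcal/mol for the barrier in electronic energy above the separated molecules at ωB97M-V/def2-TZVP//B3LYP-D3(BJ)/def2-SVP in the gas phase is exactly the calculated value and counts as a hit.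

Next, the kinds of energy, one at a time. The first stop is a barrier that comes to 21.9 kcal/mol above the separated molecules, in electronic energy with zero-point energy at ωB97M-V/def2-TZVP//B3LYP-D3(BJ)/def2-SVP in the gas phase. Then comes a barrier that comes to 21.0 kcal/mol above the separated molecules, in enthalpy at ωB97M-V/def2-TZVP//B3LYP-D3(BJ)/def2-SVP in the gas phase. Free energy appears as a barrier that comes to 35.2 kcal/mol above the separated molecules, in free energy (harmonic, 1 atm) at ωB97M-V/def2-TZVP//B3LYP-D3(BJ)/def2-SVP in the gas phase. Grimme's treatment of low modes gives each vibration an entropy between that of a harmonic oscillator and that of a free rotor, the softer vibrations lying closer to the rotor, while zero-point energy and enthalpy stay harmonic. That treatment gives a barrier that comes to 35.4 kcal/mol above the separated molecules, in free energy (low modes after Grimme, 1 atm) at ωB97M-V/def2-TZVP//B3LYP-D3(BJ)/def2-SVP in the gas phase. With the other standard state come a barrier that comes to 33.3 kcal/mol above the separated molecules, in free energy (harmonic, 1 M) at ωB97M-V/def2-TZVP//B3LYP-D3(BJ)/def2-SVP in the gas phase and a barrier that comes to 33.5 kcal/mol above the separated molecules, in free energy (low modes after Grimme, 1 M) at ωB97M-V/def2-TZVP//B3LYP-D3(BJ)/def2-SVP in the gas phase.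

On to the level of theory, on unchanged geometries. With the saddle point and the minima on both sides kept as optimised at B3LYP-D3(BJ)/def2-SVP, the barrier in electronic energy above the separated molecules in the gas phase comes to 15.4 kcal/mol at B3LYP-D3(BJ)/def2-SVP, 26.5 kcal/mol at B3LYP/6-31G(d), 15.4 kcal/mol at M06-2X/6-31G(d), 17.7 kcal/mol at ωB97X-D/def2-SVP and 20.0 kcal/mol at ωB97M-V/def2-TZVP. Taking the comparisons one by one, in electronic energy in the gas phase, the change from B3LYP-D3(BJ)/def2-SVP to B3LYP/6-31G(d)//B3LYP-D3(BJ)/def2-SVP raises the barrier, counted from the separated molecules, by 11.1 kcal/mol. Next, in electronic energy in the gas phase, the change from B3LYP-D3(BJ)/def2-SVP to M06-2X/6-31G(d)//B3LYP-D3(BJ)/def2-SVP moves the barrier, counted from the separated molecules, by 0.0 kcal/mol: the two values count as about the same. Finally, in electronic energy in the gas phase, the change from B3LYP-D3(BJ)/def2-SVP to ωB97X-D/def2-SVP//B3LYP-D3(BJ)/def2-SVP raises the barrier, counted from the separated molecules, by 2.3 kcal/mol.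

Now where the step leads. The path ends at a reaction energy that comes to -27.7 kcal/mol between the minima at the two ends of the path, in electronic energy at ωB97M-V/def2-TZVP//B3LYP-D3(BJ)/def2-SVP in the gas phase. Those two minima also show a reaction energy that comes to -21.5 kcal/mol between the minima at the two ends of the path, in electronic energy at B3LYP-D3(BJ)/def2-SVP in the gas phase. The step has a reaction energy that comes to -34.1 kcal/mol between the separate, relaxed molecules of the two sides, in electronic energy at ωB97M-V/def2-TZVP//B3LYP-D3(BJ)/def2-SVP in the gas phase. The blind forecast of -35.0 kcal/mol for the reaction energy in electronic energy between the separate, relaxed molecules of the two sides at ωB97M-V/def2-TZVP//B3LYP-D3(BJ)/def2-SVP in the gas phase lies 0.9 kcal/mol under the calculated value and counts as a hit.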